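Start at the reactant end of the path, and trust only what the drawing shows: `CN(C)C(=O)[N-:3]/[N+:1](C)=[N:4]/C.Br[C:7]#[CH:2]>>CN(C)C(=O)[N:3]1[N:1](C)[N:4](C)[CH:2]=[C:7]1Br`. The left partner is `C/[N:4]=[N+:1](\C)[N-:3]C(=O)N(C)C`, an open chain of three nitrogens. Check the labels one by one. N3 bears the formal negative charge and the dimethylamide group; N1, in the middle, bears the formal positive charge and a methyl group; N4 bears a methyl group and is drawn with a double bond to N1. The right partner is `[CH:2]#[C:7]Br`, where C7 carries the bromine, C2 carries the hydrogen, and a triple bond joins the two carbons. Now the other side of the arrow, `CN(C)C(=O)[N:3]1[C:7](Br)=[CH:2][N:4](C)[N:1]1C`. Walk round its ring: N3, N1, N4, C2, C7 and back to N3, five atoms. On this side every ring atom is drawn neutral. The bromine has stayed on C7, the dimethylamide group on N3, and the methyl groups on N1 and N4.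

Two bonds must form, N4-C2 and N3-C7. N4-N1 drops to a single bond, and C2-C7, drawn triple on the left, is drawn double on the right.

As drawn, from left to right, this step is a 1,3-dipolar cycloaddition of an azimine to an alkyne.

Heights and distances lie beyond a drawing. Terms come next: barriers are counted from the complex of the two partners; unless something else is named they are given in electronic energy, in the gas phase, at B3LYP-D3(BJ)/def2-SVP. Bond orders are Wiberg bond orders in the IAO basis and charges are IAO charges.

What separates N4 from C2, and N3 from C7, at the earliest point worth checking? 2% into the stretch of the path in which the bonds change, the electronic energy at B3LYP-D3(BJ)/def2-SVP in the gas phase stands at 7.4 kcal/mol above the complex of the two partners; N4-C2 is 2.49 Å long (bond order 0.07), N3-C7 is 2.69 Å long (0.05).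

A sceptic wants the saddle point located. Where does the transition state lie? The transition state lies at 39% of the stretch of the path in which the bonds change. How far have the bond changes come there? Judged by how far the bond changes have come at the transition state, 29% on average (under 40% early, over 60% late), the transition state is early; the per cent of the stretch says where it lies on the way, which is another measure. Along the path the bonds change in one stage.

What does crossing that saddle cost? The climb comes out as a barrier of 15.0 kcal/mol in electronic energy above the complex of the two partners at B3LYP-D3(BJ)/def2-SVP in the gas phase. Beside it stands a barrier of 19.5 kcal/mol in electronic energy above the complex of the two partners at ωB97M-V/def2-TZVP//B3LYP-D3(BJ)/def2-SVP in the gas phase.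

Now to N4-C2 and N3-C7 on the far side of the saddle: how long are they, and what bond orders have they reached? 97% into the stretch of the path in which the bonds change, the electronic energy at B3LYP-D3(BJ)/def2-SVP in the gas phase stands at 32.4 kcal/mol below the complex of the two partners; N4-C2 is 1.43 Å long (bond order 1.09), N3-C7 is 1.59 Å long (0.91). At 97% of that stretch the path is not yet at its end: the energy there lies 13.9 kcal/mol above the minimum at the product end of the path. The whole step carries a reaction energy in electronic energy between the minima at the two ends of the path at B3LYP-D3(BJ)/def2-SVP in the gas phase that comes to -46.3 kcal/mol.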